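Let us start from what is drawn on the board. The reactant is `CO[Si](OC)(OC)/[CH:6]=[CH:3]/[CH2:2][O:5][C:1]#[N:7]`. A trimethoxysilyl group sits on C6, one end of the alkene C6-C3. The other alkene carbon, C3, is joined to the methylene carbon C2, and C2 carries the cyanate oxygen O5. O5 is bonded to C1, and C1 bears the terminal nitrogen N7 through a triple bond. In the product, `CO[Si](OC)(OC)[C@H:6]([CH:3]=[CH2:2])[N:7]=[C:1]=[O:5]`, nitrogen sits on C6 next to silicon, and the vinyl group is made of C3 and C2.

We can list the changes from the two drawings. N7-C6 forms. O5-C2 breaks. C2-C3 rises to a double bond, and C3-C6 drops to a single bond. Inside the cyanate unit, C1-O5 rises to a double bond, and C1-N7 drops from a triple bond to a double bond. The reacting atoms C6, C3, C2, O5, C1 and N7 form a ring of six atoms at the transition state.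

What would one expect with nothing but these drawings? The forecaster reasoned that one cyclic array holding both the bond made and the bond broken should pass through a single transition state, with no intermediate expected. It thought that the cyanate oxygen would leave readily, since the negative charge could spread over O5, C1 and N7. The forecaster pictured the allyl carbons carrying the matching positive charge, so the carbon-oxygen bond should stretch while the nitrogen would still be distant from C6. The forecaster judged the isocyanate the more stable isomer, and it reasoned that a strongly exothermic step should have a reactant-like transition state. The forecaster concluded that the barrier should be that of an easy but not trivial rearrangement.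

Now we walk the path. We write two conventions on the board. On the bonds, by bond order is meant the Wiberg bond order in the IAO basis, by charge the IAO charge. And for the energies, energies are given in electronic energy at B3LYP-D3(BJ)/def2-SVP in the gas phase, unless something else is named, and a barrier is counted from the minimum at the reactant end of the path.

We look at the two ends of the six-atom ring, where nitrogen faces C6 and oxygen is attached to C2. 2% into the stretch of the path in which the bonds change, the electronic energy at B3LYP-D3(BJ)/def2-SVP in the gas phase stands at 7.3 kcal/mol above the minimum at the reactant end of the path; N7-C6 is 2.79 Å long (bond order 0.02), O5-C2 is 1.55 Å long (0.76).

Next we ask how high the top of the profile stands. At the level of the geometry we get a 13.3 kcal/mol barrier in electronic energy above the minimum at the reactant end of the path at B3LYP-D3(BJ)/def2-SVP in the gas phase. Beside it, on the same geometries, stands an 18.3 kcal/mol barrier in electronic energy above the minimum at the reactant end of the path at ωB97M-V/def2-TZVP//B3LYP-D3(BJ)/def2-SVP in the gas phase. On the height, the blind forecast of 22.0 kcal/mol for the barrier in electronic energy above the minimum at the reactant end of the path at B3LYP-D3(BJ)/def2-SVP in the gas phase was 8.7 kcal/mol too high.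

Where along the bond changes does that top sit? The transition state comes at 30% of the stretch of the path in which the bonds change. The blind forecast that the transition state would be early holds: judged by how far the bond changes have come, the transition state is early.

Beyond the top we keep watching the same two contacts, now on the product side. 75% into the stretch of the path in which the bonds change, the electronic energy at B3LYP-D3(BJ)/def2-SVP in the gas phase stands at 2.1 kcal/mol below the minimum at the reactant end of the path; N7-C6 is 1.80 Å long (bond order 0.67), O5-C2 is 2.61 Å long (0.04).

Which of the two bonds moves ahead of the other? As for the sequence, the blind forecast that O5-C2 would change before N7-C6 along the path holds: along the path N7-C6 lags behind O5-C2.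

What remains is the number of stages between the two minima: the forecast that the path would run in one stage holds: the path has a single stage.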